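How does the azide group on this ring end up closed onto the ring nitrogen, and how high is the climb on the way there?

Let us take that slowly, and start from the drawing. Here is the step: `O=C(c1ccc[n:4][c:1]1[N:5]=[N+:6]=[N-:2])C(F)(F)F>>O=C(c1ccc[n:4]2[n:2][n:6][n:5][c:1]12)C(F)(F)F`.

The step drawn here, read from left to right, is an azide-tetrazole ring closure.

Start at the reactant end of the path, with the left-hand structure. The six-membered ring holds one nitrogen, N4. Its neighbour C1 carries the azide chain, which runs from N5 to N6 and then to N2. As drawn, N6 bears a positive formal charge and N2 a negative one. The other ring neighbour of C1 carries a carbonyl group, and that carbonyl carbon bears the trifluoromethyl group.

Now look at the right-hand structure and find the same atoms. N2 is bonded to N4, and that is the one new bond the drawing asks for: N4-N2 forms. The chain keeps all three of its atoms and is now tied to the ring at both ends, so a ring closes. Read its atoms in order: N4, N2, N6, N5, C1, and back to N4. The new ring has five members, four nitrogens and one carbon, and it shares an edge with the six-membered ring. The right-hand structure carries no formal charges. The carbonyl and trifluoromethyl groups appear unchanged on both sides. Beside the new bond, the calculation counts C1-N5 and N6-N2 among the bonds that change.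

That leaves some things to settle. Where along the path does the transition state lie? How high does it stand? And how far has the new bond come by then?

For what comes next, unless something else is named, an energy here is an electronic energy at B3LYP-D3(BJ)/def2-SVP in the gas phase, and a barrier is counted from the minimum at the reactant end of the path. Likewise, bond orders are Wiberg bond orders in the IAO basis.

Look at the gap between N4 and N2 at a point on the climb: at 25% of the stretch of the path in which the bonds change the electronic energy at B3LYP-D3(BJ)/def2-SVP in the gas phase is 19.1 kcal/mol above the minimum at the reactant end of the path, with N4-N2 at 2.20 Å (bond order 0.23).

Where, then, is the top? The transition state comes at 47% of the stretch of the path in which the bonds change.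

Its height is the cost you asked about, and the calculation puts it at a barrier of 20.7 kcal/mol in electronic energy above the minimum at the reactant end of the path at B3LYP-D3(BJ)/def2-SVP in the gas phase. Right beside it stands a barrier of 20.4 kcal/mol in electronic energy above the minimum at the reactant end of the path at ωB97M-V/def2-TZVP//B3LYP-D3(BJ)/def2-SVP in the gas phase.

What kind of transition state is this, and how many stages does the path have? Judged by how far the bond changes have come, the transition state is early, and along the path the bonds change in one stage.

And the new bond itself? N4-N2 reaches half of its change at 60% of the stretch of the path in which the bonds change.

Now go over the top and look again at the new bond between N4 and N2: at 99% of the stretch of the path in which the bonds change the electronic energy at B3LYP-D3(BJ)/def2-SVP in the gas phase is 5.2 kcal/mol above the minimum at the reactant end of the path, with N4-N2 at 1.42 Å (bond order 1.11). The point at 99% of that stretch is not the path's end: its energy stands 3.6 kcal/mol above the minimum at the product end of the path. The calculation has a reaction energy in electronic energy between the minima at the two ends of the path at B3LYP-D3(BJ)/def2-SVP in the gas phase that comes to 1.6 kcal/mol. B3LYP-D3(BJ)/def2-SVP puts this step's reaction energy too high: on the same geometries ωB97M-V/def2-TZVP gives -3.9 kcal/mol. In electronic energy the step is therefore downhill, not uphill.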